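In `C/[CH:5]=[C:2](/C)N[C:3](O)=[O:6]>>C[CH:5]1[O:6][C:3]2(O)N[C:2]21C`, which bonds have to be made and broken among C2, C3, C5 and O6, and how far does the barrier depend on the kind of calculation?

Sorted by what happens to the bonds, this step stands with steps that start from one molecule, from a public data set, recomputed alike, in which likewise a carbon-carbon bond forms, a carbon-oxygen bond forms, a carbon-carbon double bond becomes a single bond and a carbon-oxygen double bond becomes a single bond. In the steps of one class the same bonds change and the same ones share an atom; the members have at most 9 non-hydrogen atoms.

Two bonds have to be made: C3-C2 forms and C5-O6 forms. Two double bonds are opened: C2-C5 drops to a single bond and C3-O6 drops to a single bond. Nothing is broken outright. The reactant is a carbamic acid with a butenyl chain on its nitrogen, and it contains no ring. The nitrogen is bonded to C3 and to C2. C3 is the acid carbon, doubly bonded to O6 and bearing a hydroxyl group. C2 is the alkene carbon next to the nitrogen and bears a methyl group; its partner C5 bears one hydrogen and a methyl group. C5 and O6 stand at the two ends of the chain that runs from C5 through C2, the nitrogen and C3 to O6. At the saddle point the reacting atoms form a ring of four atoms. The product is bicyclic: a three-membered ring of C2, C3 and the nitrogen shares the new C3-C2 bond with a four-membered ring of C2, C3, O6 and C5.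

The geometries come from B3LYP-D3(BJ)/def2-SVP; the barriers, electronic energies in the gas phase, count from the minimum at the reactant end of the path. Between B3LYP-D3(BJ)/def2-SVP and ωB97M-V/def2-TZVP this step's barrier moves by -2.7 kcal/mol: from 93.6 kcal/mol to 90.9 kcal/mol. For that change the class's median is -2.7 kcal/mol over 118 steps computed alike; eight of ten lie between -4.7 kcal/mol and -1.2 kcal/mol; this step lies inside that span. For a next step of this class computed alike, add the class's median to its barrier at B3LYP-D3(BJ)/def2-SVP and allow 2.0 kcal/mol either way for the barrier at ωB97M-V/def2-TZVP: in the class itself that held for eight of ten or more of the steps. Left as it stands, this step's 93.6 kcal/mol at B3LYP-D3(BJ)/def2-SVP lies 2.7 kcal/mol from its barrier at ωB97M-V/def2-TZVP; the class's median added gives a sum of 90.9 kcal/mol, 0.0 kcal/mol away: within the allowance. This step is one of the 118 steps counted.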